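What barrier do two kinds of calculation on one set of geometries give for the step `C[CH:1]=[CH2:7].[H]/N=[C:2](/C)[OH:8]>>[H]/N=[C:2](/C)[C@@H:1](C)[CH2:7][OH:8]`, and what does it say for a next step of its kind? As drawn, propene carries a methyl group on C1 and two hydrogens on its end carbon C7, with C1 and C7 joined by the double bond. The second molecule is an imidic acid, the form of acetamide with a carbon-nitrogen double bond: C2 bears a methyl group, the nitrogen of that double bond, which holds one hydrogen, and the hydroxyl oxygen O8. In this step a carbon-carbon bond forms, a carbon-oxygen bond forms, a carbon-oxygen bond breaks and a carbon-carbon double bond becomes a single bond; the steps of its class, steps that start from two molecules, taken from a public data set and computed anew, all share this pattern of bonds between the same elements. The class takes in which changing bonds share an atom and leaves out all else in a structure; in size the members go up to 10 non-hydrogen atoms. C2-O8 breaks, and its two atoms add across the double bond of propene: C2-C1 forms, O8-C7 forms, and C1-C7 drops to a single bond. The reacting atoms C1, C2, O8 and C7 form a ring of four atoms at the saddle point. The product is an imine in which C2 bears C1 in place of O8, C1 is a stereocentre carrying a methyl group, one hydrogen and C7, and C7 is a methylene carbon bearing the hydroxyl group of O8. Barriers from the separated molecules, in electronic energy, in the gas phase, on geometries optimised at B3LYP-D3(BJ)/def2-SVP. This step's barrier reads 61.7 kcal/mol at B3LYP-D3(BJ)/def2-SVP and 66.0 kcal/mol at ωB97M-V/def2-TZVP, a move by +4.3 kcal/mol. In its class, 179 steps computed alike, the same change comes to +5.3 kcal/mol in the median and to between +2.7 kcal/mol and +9.2 kcal/mol in eight of ten: this step lies inside that span. In eight of ten or more of these steps the class's median, added to the barrier at B3LYP-D3(BJ)/def2-SVP, gave the barrier at ωB97M-V/def2-TZVP to within 3.9 kcal/mol: on a next step of the class computed alike allow for that much. Taken as it is, this step's barrier at B3LYP-D3(BJ)/def2-SVP misses the one at ωB97M-V/def2-TZVP by 4.3 kcal/mol; the class's median added gives a sum of 67.0 kcal/mol, 1.0 kcal/mol away: within the allowance. This step is itself among the 179 steps counted.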